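In the reactant `CC(=O)O/[CH:1]=[CH:3]\[CH2:8][O:4][CH:6]=[CH2:2]`, an acetoxy group sits on C1, and C1 and C3, each with one hydrogen, are the two carbons of a double bond drawn Z. C3 carries the methylene carbon C8, which is bonded to the ether oxygen O4; O4 is bonded in turn to C6, and a double bond joins C6 to the terminal methylene carbon C2. The six labelled atoms form one open chain with C1 and C2 at its ends. The product `CC(=O)O[C@@H:1]([CH2:2][CH:6]=[O:4])[CH:3]=[CH2:8]` is an aldehyde with C6 as its carbonyl carbon. The step drawn here, read from left to right, is a Claisen-type [3,3]-sigmatropic rearrangement of an allyl vinyl or allyl aryl ether, sulfide or amine. On the product side, C2-C1 is the new bond and O4-C8 is lost. C6-O4 rises to a double bond, and C2-C6 drops to a single bond. C8-C3 rises to a double bond, and C3-C1 drops to a single bond. C1 in the product carries four different groups: hydrogen, the acetoxy group, C2 and the vinyl group made up of C3 and C8, and the drawing gives it a defined configuration. C2 is a methylene carbon between C1 and C6, and C6 carries one hydrogen besides O4. The comparison is of electronic energies in the gas phase; by reaction energy is meant the difference between the reactant and the product, each at its lowest located minimum; the two levels differ in how the energy is computed, not in the structures: the geometries are those of B3LYP-D3(BJ)/def2-SVP. From M06-2X/def2-TZVP to ωB97M-V/def2-TZVP this step's reaction energy goes from -14.0 kcal/mol to -16.9 kcal/mol; the shift is -2.9 kcal/mol. Within the class, over 2,197 counted steps, shifts run from -3.4 kcal/mol to -1.4 kcal/mol in eight cases of ten, with a median of -2.6 kcal/mol; among those counted, this step lies inside that span. Given a further step of the class, its reaction energy at M06-2X/def2-TZVP less 2.6 kcal/mol stands for the one at ωB97M-V/def2-TZVP, allowing 1.2 kcal/mol (how far that span reaches from its median); what the margin covers is the shift's spread among the counted steps, not the error of either level. For this step the rule yields -14.0 kcal/mol less 2.6 kcal/mol, that is -16.6 kcal/mol, where ωB97M-V/def2-TZVP gives -16.9 kcal/mol; the difference, 0.3 kcal/mol, is inside the margin.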